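What can be read off the drawing alone? The reactant `C=[C:7]=[CH:8][CH2:5][CH2:9][CH:3]=[CH2:2]` carries an allene at one end and a vinyl group at the other. C7 is the central allene carbon, bonded to an unlabelled methylene end and to C8. C8 is joined to the methylene carbon C5, C5 to the methylene carbon C9, C9 to C3, and C3 to the terminal carbon C2. In the product `C=[C:7]([CH:8]=[CH2:5])[CH2:2][CH:3]=[CH2:9]` the connections have shifted. C7-C2 forms. C5-C9 breaks. C8-C5 rises to a double bond, and C9-C3 rises to a double bond. C7-C8 drops to a single bond, and C3-C2 drops to a single bond. The six reacting atoms C2, C3, C9, C5, C8 and C7 make up the ring of the transition state, which has the boat shape. The product holds a conjugated diene where the reactant held cumulated double bonds.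

What would one expect without any number? The forecaster reasoned that a pericyclic shift of this kind should pass through a single transition state, so the path would run in one stage. The forecaster argued that the boat shape should raise the barrier, while the allene and the energy released should lower it. The forecaster thought that the product would be the more stable side, so the transition state should come early. The forecaster held that C7 would be reluctant to pyramidalize until the sigma bond had loosened (a mistaken picture, since this linear carbon bends to become trigonal planar, not pyramidal), so C5-C9 should change before C7-C2.

A sceptic needs conventions settled at the outset. For the energies, the level is B3LYP-D3(BJ)/def2-SVP in the gas phase and the energies are given in electronic energy, unless something else is named; a barrier is counted from the minimum at the reactant end of the path. For the bonds, by bond order is meant the Wiberg bond order in the IAO basis, by charge the IAO charge.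

Where do the two sigma bonds stand on the way up, and what has been paid in energy there? The calculation gives one point on the reactant side of the summit: 24% into the stretch of the path in which the bonds change, the electronic energy at B3LYP-D3(BJ)/def2-SVP in the gas phase stands at 32.3 kcal/mol above the minimum at the reactant end of the path; C7-C2 is 2.36 Å long (bond order 0.14), C5-C9 is 1.88 Å long (0.76).

Which height must be known next? That of the summit itself. The calculation gives a 39.5 kcal/mol barrier in electronic energy above the minimum at the reactant end of the path at B3LYP-D3(BJ)/def2-SVP in the gas phase. Beside it stands a 45.4 kcal/mol barrier in electronic energy above the minimum at the reactant end of the path at ωB97M-V/def2-TZVP//B3LYP-D3(BJ)/def2-SVP in the gas phase. On the height, the blind forecast of 30.0 kcal/mol for the barrier in electronic energy above the minimum at the reactant end of the path at B3LYP-D3(BJ)/def2-SVP in the gas phase came out 9.5 kcal/mol too low.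

Where along the bond changes does this summit lie? According to the calculation, the transition state comes at 46% of the stretch of the path in which the bonds change. On the position, the blind forecast that the transition state would be early does not hold: judged by how far the bond changes have come, the transition state is central.

What do the same two bonds look like on the product side? The calculation gives this second point: 77% into the stretch of the path in which the bonds change, the electronic energy at B3LYP-D3(BJ)/def2-SVP in the gas phase stands at 24.5 kcal/mol above the minimum at the reactant end of the path; C7-C2 is 1.81 Å long (bond order 0.80), C5-C9 is 2.39 Å long (0.11).

Is there any halt between these points, any intermediate to be looked for? On the shape of the path, the blind forecast that the path would run in one stage holds: the path has a single stage.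

The question of sequence remains. What has to be known is where each sigma bond passes the midpoint of its own change. In the calculation, C5-C9 reaches half of its change at 44% of the stretch of the path in which the bonds change, and C7-C2 reaches half of its change at 53% of that stretch. On the sequence, the blind forecast that C5-C9 would change before C7-C2 along the path has the numbers leaning in its favour: they put C5-C9 ahead, though not by enough on every measure for a firm call.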